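What has to be made and broken in `[CH:3]#[N+:7][NH-:4].COC[C:8]#[CH:6]>>COC[c:8]1[cH:3][n:7][nH:4][cH:6]1`, and how high is the barrier?

Two new bonds have to be made: C3-C8 and N4-C6. Nothing has to break outright: each pair of atoms joined on the left is still joined on the right. What differs is how those atoms are joined. C3-N7 is drawn as a triple bond in `C#[N+][NH-]`, C8-C6 is drawn as a triple bond in `C#CCOC`, and on the right each of them is a bond of a ring.

Now take the two reactants in turn. The first is a chain of three atoms. C3 stands at one end and carries one hydrogen, N7 stands in the middle and bears the formal plus charge, and N4 stands at the other end and bears the formal minus charge and one hydrogen. In the alkyne, C6 is the terminal carbon with its hydrogen, and C8 carries the methoxymethyl group.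

The two ends of the chain take on new neighbours from the triple bond of the alkyne. C3 joins C8, the carbon with the group, and N4 joins C6, the terminal carbon. At the saddle point, the reacting atoms C3, N7, N4, C6 and C8 form a ring of five atoms.

The product is `COC[c:8]1[cH:3][n:7][nH:4][cH:6]1`, a five-membered ring with N7 and N4 adjacent and the formal charges gone. Each hydrogen stays on its atom: N4, C3 and C6 keep theirs, and N7 has none. The methoxymethyl group stays on C8, which stands between C3 and C6 in the ring.

That leaves the height of the pass between the two reactants and this ring.

Each number in a solvent rests on single points at the gas-phase geometries, in electronic energy at B3LYP-D3(BJ)/def2-SVP, and is set against the gas phase; the barrier is counted from the complex of the two partners; up to 0.5 kcal/mol counts as about the same.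

The calculation gives a barrier of 10.8 kcal/mol in the gas phase.

The conductor-like model lowers the barrier by 0.1 kcal/mol in acetonitrile and leaves it unchanged to the tenth of a kcal/mol in toluene: both count as about the same as in the gas phase.

SMD lowers the barrier by 0.6 kcal/mol in acetonitrile and lowers it by 0.4 kcal/mol in toluene: the second counts as about the same as in the gas phase.

The conductor-like model and SMD lie within 0.5 kcal/mol of each other in the barrier, for each solvent.

By charge is meant the IAO charge.

The labelled atoms are C3, N7 and N4 of the chain and C8 and C6 of the alkyne: C3-C8 and N4-C6 form at them, and the triple bonds C3-N7 and C8-C6 become bonds of the product ring.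

At the transition state the labelled atoms bear 0.20 e less charge, signs aside, than at the reactant end of the path.

Take 100 steps computed alike whose labelled atoms bear over 0.10 e less charge, signs aside, at the transition state: acetonitrile in the conductor-like model lowers the barrier in 31 of them, leaves it about the same in 35 and raises it in 34; this step is among the 35 with about the same barrier; in SMD acetonitrile lowers this step's barrier.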